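What strikes a forecaster first in `O=[N+]([O-])c1ccc(-[c:9]2[o:6][c:4](=O)[s:1][n:3]2)o1>>O=[C:4]=[O:6].O=[N+]([O-])c1ccc([C:9]#[N+:3][S-:1])o1`? The forecaster judged carbon dioxide a very stable fragment to lose. What can anyone read off the drawing before going further? The five-membered ring runs C9, O6, C4, S1, N3 and back to C9. C4 carries the exocyclic oxygen, and C9 carries the furan ring with its nitro group. Two bonds break, C9-O6 and S1-C4. On the product side C9 and N3 are drawn triply bound, and S1 is the negative end of the chain. As drawn, from left to right, this step is a loss of carbon dioxide from a 1,3,4-oxathiazol-2-one to a nitrile sulfide.

Would a stable fragment make the step easy? The forecaster reasoned that the ring would have to be disrupted on the way. It reasoned that the nitrile sulfide would be a high-energy dipole. The forecaster argued that the nitro-substituted furan would pull electron density from C9. It expected a barrier a little below that of an unsubstituted alkyl analogue.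

What about the two breaking bonds? The forecaster thought C9-O6 the stronger and shorter of the pair. It expected that bond to be moderately stretched at the saddle point. The forecaster reasoned that S1-C4 would be the longer and weaker bond, with a soft and polarizable sulfur at one end. That bond should stretch more in absolute terms. The forecaster judged that both bonds would be broken only partway. It concluded that the transition state would lie in the middle of the path.

Now the calculation, and a plain question to begin with: is there a single event to describe? The path has a single stage. Its saddle point carries a single imaginary frequency of 466i cm-1. Which motion does that mode contain? C9-O6 makes up 58% of the stretching of the two breaking bonds in the imaginary mode. S1-C4 makes up 42% of the stretching of the two breaking bonds in the imaginary mode.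

How long are the two bonds, then? The intact ring has C9-O6 measuring 1.36 Å at the reactant end of the path. Next comes C9-O6 measuring 2.00 Å at the transition state. The forecast of 1.95 Å for C9-O6 came out 0.05 Å too short, which counts as a hit.

The sulfur side needs the same pair of numbers. The intact ring has S1-C4 measuring 1.80 Å at the reactant end of the path. Next comes S1-C4 measuring 2.27 Å at the transition state. The forecast of 2.35 Å for S1-C4 came out 0.08 Å too long, which counts as a hit. The guess that S1-C4 would stretch more in absolute terms does not hold, however: C9-O6 lengthens more on the way to the transition state.

A distance alone leaves open how much bonding remains, and that has to be known too. Bond orders are Wiberg bond orders in the IAO basis and charges are IAO charges, at B3LYP-D3(BJ)/def2-SVP. The two breaking bonds show C9-O6 with a bond order of 0.30 at the transition state and S1-C4 with a bond order of 0.48. Two further ring bonds show C9-N3 with a bond order of 2.19 and C4-O6 with a bond order of 1.55.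

Where does the charge sit meanwhile? The ring begins with 0.37 e on S1 at the reactant end of the path and 0.37 e on C4. The saddle point answers with 0.12 e on S1 at the transition state and 0.53 e on C4.

How far along the path does all this stand? C9-O6 stands at 72% of its change in bond order. S1-C4 stands at 54% of its change in bond order. On average the two breaking bonds stand at 63% of their change in bond order. The two bonds come with a synchronicity of 0.86 at the transition state. The blind forecast that the transition state would be central does not hold: the transition state is late.

That leaves the energies, and they need a convention. The level is ωB97M-V/def2-TZVP//B3LYP-D3(BJ)/def2-SVP in the gas phase and the energies are given in electronic energy, unless something else is named; a barrier is counted from the minimum at the reactant end of the path. What separates the two ends of the path? The calculation puts there a reaction energy of 18.5 kcal/mol in electronic energy between the minima at the two ends of the path at ωB97M-V/def2-TZVP//B3LYP-D3(BJ)/def2-SVP in the gas phase.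

Does a surrounding medium matter for the climb? Going from the gas phase to the SMD (solvation model based on density) continuum model of acetonitrile at B3LYP-D3(BJ)/def2-SVP, in electronic energy, moves the barrier, counted from the reactant at its lowest located minimum, by 0.5 kcal/mol, which counts as about the same. The other end of the range of media gives a second answer: going from the gas phase to the SMD (solvation model based on density) continuum model of toluene at B3LYP-D3(BJ)/def2-SVP, in electronic energy, moves the barrier, counted from the reactant at its lowest located minimum, by 0.0 kcal/mol, which counts as about the same.

And how high is the climb itself, and how much does the answer hang on the method? With the saddle point and the minima on both sides kept as optimised at B3LYP-D3(BJ)/def2-SVP, the barrier in electronic energy above the minimum at the reactant end of the path in the gas phase comes to 36.3 kcal/mol at B3LYP-D3(BJ)/def2-SVP, 45.0 kcal/mol at M06-2X/6-31G(d), 42.7 kcal/mol at PBE0-D3(BJ)/def2-SVP, 44.3 kcal/mol at PBE0-D3(BJ)/def2-TZVP and 45.5 kcal/mol at ωB97M-V/def2-TZVP. The blind forecast of 33.0 kcal/mol for the barrier in electronic energy above the minimum at the reactant end of the path at ωB97M-V/def2-TZVP//B3LYP-D3(BJ)/def2-SVP in the gas phase came out 12.5 kcal/mol too low.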